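`C[N+:3](=[CH2:8])[CH2-:1].Brc1ccc(C[C:5]#[CH:7])cc1`

Let us begin with what the drawing puts on the board. In the azomethine ylide a nitrogen, N3, carries a methyl group and two methylene ends. One end, C8, is joined to N3 by a double bond, and N3 has the formal positive charge. The other end, C1, is joined to N3 by a single bond and has the formal negative charge. The other partner is a terminal alkyne. C7 carries the hydrogen. C5 carries a methylene group, and that methylene leads to a benzene ring with bromine in the para position. Let us write the whole thing out: `C[N+:3](=[CH2:8])[CH2-:1].Brc1ccc(C[C:5]#[CH:7])cc1>>C[N:3]1[CH2:8][CH:7]=[C:5](Cc2ccc(Br)cc2)[CH2:1]1`.

The step drawn here, read from left to right, is a 1,3-dipolar cycloaddition of an azomethine ylide to an alkyne.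

Now we read the right side against the left. Two bonds form, C8-C7 and C1-C5. The ring that closes holds five atoms: N3, C8, C7, C5 and C1. C8-N3 drops to a single bond. C7-C5 is drawn triple on the left and double on the right. The methyl group stays on N3, the hydrogen stays on C7, and the methylene with its benzene ring stays on C5. Both formal charges are gone from the right side.

We need the conventions for the numbers. Here the level is B3LYP-D3(BJ)/def2-SVP in the gas phase, energies are told in electronic energy and a barrier is measured from the complex of the two partners, save where something else is named. Charges are IAO charges and bond orders are Wiberg bond orders in the IAO basis.

With those on the board, we can ask about the path. Where does the transition state lie? The transition state lies at 24% of the stretch of the path in which the bonds change. How far have C8-C7 and C1-C5 changed there? The two forming bonds have made 18% of their change in bond order at the transition state, on average: by that measure (under 40% early, over 60% late) it is early; where it lies on the way, in per cent of the stretch, is another measure. And how high does the transition state stand? The calculation puts it at a barrier of 3.2 kcal/mol in electronic energy above the complex of the two partners at B3LYP-D3(BJ)/def2-SVP in the gas phase. Beside that stands a barrier of 4.5 kcal/mol in electronic energy above the complex of the two partners at ωB97M-V/def2-TZVP//B3LYP-D3(BJ)/def2-SVP in the gas phase.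

The path runs in one stage. We keep our eyes on C8 and C7, and on C1 and C5. The point at 48% of the stretch of the path in which the bonds change has an electronic energy at B3LYP-D3(BJ)/def2-SVP in the gas phase of 4.5 kcal/mol below the complex of the two partners, with 2.24 Å for C8-C7 (bond order 0.51), 2.20 Å for C1-C5 (0.50). Let us stay with the same four atoms. Further on, the point at 96% of that stretch has an energy of -66.4 kcal/mol, with 1.65 Å for C8-C7 (bond order 0.95), 1.59 Å for C1-C5 (0.95).

From the point at 96% of that stretch the energy has 13.2 kcal/mol yet to fall to the minimum at the product end of the path. The step has a -79.6 kcal/mol reaction energy in electronic energy between the minima at the two ends of the path at B3LYP-D3(BJ)/def2-SVP in the gas phase.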